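`FC(F)[C:2]#[N+:3][S-:5].CO[C:9]1=[CH:6]CCC1=O>>CO[C@@:9]12C(=O)CC[C@@H:6]1[C:2](C(F)F)=[N:3][S:5]2`

`[CH:2]#[N+:3][S-:5].CO[C:9]1=[CH:6]CCC1=O>>CO[C@:9]12C(=O)CC[C@H:6]1[CH:2]=[N:3][S:5]2`

The two reactions shown share their class: either one, taken from left to right as drawn, is a 1,3-dipolar cycloaddition of a nitrile sulfide to an alkene.

One group is all that changes between the two drawings: C2 carries a difluoromethyl group in the difluoromethyl member and a hydrogen atom in the hydrogen member. On the left-hand side of each reaction stand two separate molecules. One is the nitrile sulfide, drawn with a triple bond C2-N3, a formal plus charge on N3 and a formal minus charge on S5. The other is a five-membered ring ketone with a double bond C6-C9; C9 carries a methoxy group and is bonded to the carbonyl carbon, and C6 carries one hydrogen. On the right-hand side stands one molecule with two fused five-membered rings. Two bonds are new, C2-C6 and S5-C9, and they close a new ring made of C2, N3, S5, C9 and C6. No bond is lost. C2-N3 is drawn double on the right-hand side, C6-C9 drops to a single bond, and the formal charges on N3 and S5 are gone. The changed group stands directly on C2 on both sides, an atom whose bonds change; on the right-hand side C2 is bonded to N3 and C6.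

The same structures, those optimised at B3LYP-D3(BJ)/def2-SVP, are used at both levels; reaction energies are ranked with their signs, the more negative being the lower, and not ranked at 1.0 kcal/mol or less apart; gas phase and electronic energy are common to the four reaction energies; a reaction energy is, for both members, the difference between the separate, relaxed molecules of the two sides, left-hand side subtracted from right-hand side.

At B3LYP-D3(BJ)/def2-SVP the difluoromethyl member shows a reaction energy of -48.0 kcal/mol, the hydrogen member one of -40.6 kcal/mol; the difluoromethyl member's reaction energy is the lower of the two, by 7.4 kcal/mol.

The reaction energies at ωB97M-V/def2-TZVP are -55.2 kcal/mol (the difluoromethyl member) and -46.9 kcal/mol (the hydrogen member); the two differ by 8.3 kcal/mol, with the difluoromethyl member the lower.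

The difference, the hydrogen member's reaction energy less the difluoromethyl member's, is what a formal exchange would cost or give: the hydrogen member's reaction forwards together with the difluoromethyl member's backwards.

Between B3LYP-D3(BJ)/def2-SVP and ωB97M-V/def2-TZVP the shifts in reaction energy are -7.2 kcal/mol for the difluoromethyl member, -6.3 kcal/mol for the hydrogen member; the difference between the two changes by 0.9 kcal/mol, from +7.4 kcal/mol to +8.3 kcal/mol.

In this class, where 1,131 pairs of 621 reactions are counted, the median shift of a reaction energy is 7.4 kcal/mol in size, the median change of a difference 0.5 kcal/mol; eight in ten differences change by 1.1 kcal/mol or less; of 879 pairs with a lower member at B3LYP-D3(BJ)/def2-SVP, that member is still the lower at ωB97M-V/def2-TZVP in 798, the other one in none, and the call is too close in 81; this pair is part of that count.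

For a pair of the class that was not counted, the difference at B3LYP-D3(BJ)/def2-SVP serves as the estimate at ωB97M-V/def2-TZVP, to within 1.1 kcal/mol eight times out of ten; of the 879 ranked pairs the ranking survives in 798; single reaction energies are shifted at least twice as much, 7.4 kcal/mol against 0.5 kcal/mol in the median; the accuracy of either level is not what these counts test.

For this pair the rule is off by 0.9 kcal/mol, a miss within the 1.1 kcal/mol that covers eight pairs in ten; the difluoromethyl member stays the lower member, at B3LYP-D3(BJ)/def2-SVP and at ωB97M-V/def2-TZVP.

How often such an estimate holds was counted on some computed cases of the class; for further cases it may hold less often.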